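Groups at the reacting atoms come straight off the drawing, so I start there: `O=c1o[cH:8][cH:6][cH:4][c:3]1F.c1ccc([C:5]#[CH:7])nc1>>O=C1O[C@H:8]2[CH:6]=[CH:4][C@:3]1(F)[CH:7]=[C:5]2c1ccccn1`.

As drawn, from left to right, this step is a Diels-Alder reaction of a 2-pyrone with an alkyne.

The pyrone `O=c1o[cH:8][cH:6][cH:4][c:3]1F` is a six-membered ring and a cyclic ester. Going round it: the carbonyl carbon, the ring oxygen, C8, C6, C4, C3, and back to the carbonyl carbon. C3 carries fluorine and no hydrogen, and it sits next to the carbonyl carbon. C8 carries one hydrogen and sits next to the ring oxygen. C4 and C6 carry one hydrogen each and stand between C3 and C8. The other molecule, `[CH:7]#[C:5]c1ccccn1`, is a terminal alkyne. C7 is the terminal carbon and carries one hydrogen. C5 carries a pyridine ring, attached through the ring carbon next to the pyridine nitrogen.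

Two bonds form, and the pairing is fixed by the labels. C3-C7 forms, joining the fluorine-bearing carbon to the hydrogen-bearing alkyne carbon. C8-C5 forms, joining the carbon next to the ring oxygen to the pyridine-bearing alkyne carbon. Inside the pyrone, C3-C4 drops to a single bond, C6-C8 drops to a single bond, and C4-C6 rises to a double bond. C7-C5 changes from a triple bond to a double bond.

What is new in the product `O=C1O[C@H:8]2[CH:6]=[CH:4][C@:3]1(F)[CH:7]=[C:5]2c1ccccn1` is an all-carbon six-membered ring made of C3, C4, C6, C8, C5 and C7, with the ester unit now spanning C3 and C8. C3 now bears fluorine, the carbonyl carbon, C4 and C7, while C8 bears hydrogen, the ring oxygen, C6 and C5.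

In this class two molecules meet at the saddle point; level, geometries and harmonic frequencies: B3LYP-D3(BJ)/def2-SVP, gas phase; both barriers count from the separated molecules.

The energy that vibrations keep at absolute zero, the zero-point energy, differs between starting point and saddle point: that difference is added.

In electronic energy 13.5 kcal/mol, with zero-point energy 14.2 kcal/mol: this reaction's correction comes to +0.7 kcal/mol.

157 reactions counted for the class: a median correction of +0.7 kcal/mol, four in five between +0.5 kcal/mol and +1.0 kcal/mol.

What to try on a further reaction of the class: add 0.7 kcal/mol, allow a margin of 0.3 kcal/mol; at least four cases in five stayed inside that.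

For this reaction the sum is 14.2 kcal/mol, the computed barrier 14.2 kcal/mol: a gap of 0.0 kcal/mol, inside the margin.

How often such an estimate holds was counted on some computed cases of the class; for further cases it may hold less often.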